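`COC(=O)[C:6]1=[C:3](c2cc(F)cc(F)c2)[N:1](C)[C:8](=[O:9])[C:10]1=[O:2]`

When someone quotes the barrier for this step, which number do they mean?

Start with the drawing, because the question needs a step to stand on. The five-membered ring holds N1, C3, C6, C10 and C8. N1 carries a methyl group, C3 a difluorophenyl ring and C6 a methyl ester. C8 and C10 are neighbouring carbonyl carbons, with O9 on C8 and O2 on C10. The reaction is `COC(=O)[C:6]1=[C:3](c2cc(F)cc(F)c2)[N:1](C)[C:8](=[O:9])[C:10]1=[O:2]>>COC(=O)[C:6](/[C:3](c1cc(F)cc(F)c1)=[N:1]/C)=[C:10]=[O:2].[C-:8]#[O+:9]`.

The step drawn here, read from left to right, is a loss of carbon monoxide from a pyrrole-2,3-dione to an imidoylketene.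

Two bonds break, N1-C8 and C8-C10, and C8 leaves with O9 as carbon monoxide. N1-C3 rises to a double bond, C10-C6 rises to a double bond, C8-O9 rises to a triple bond, and C6-C3 drops to a single bond.

From these structures one would expect the C8-C10 bond to be weakened already by the two carbonyl centres beside it. The forecaster pictured that bond stretching ahead of N1-C8, and it reasoned that the nitrogen lone pair should assist the departure of the carbonyl. The forecaster concluded that the barrier should lie below that of a generic two-bond scission. The forecaster judged that losing a stable small molecule should leave the step uphill in electronic energy.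

To put numbers on this, the level is ωB97M-V/def2-TZVP//B3LYP-D3(BJ)/def2-SVP in the gas phase and the energies are given in electronic energy, unless something else is named; a barrier is counted from the reactant at its lowest located minimum. Counted that way, the calculation gives a 41.7 kcal/mol barrier in electronic energy above the reactant at its lowest located minimum at ωB97M-V/def2-TZVP//B3LYP-D3(BJ)/def2-SVP in the gas phase. The blind forecast of 38.0 kcal/mol for the barrier in electronic energy above the reactant at its lowest located minimum at ωB97M-V/def2-TZVP//B3LYP-D3(BJ)/def2-SVP in the gas phase lies 3.7 kcal/mol under the calculated value.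

Your question has a second part, the place where the count begins. Counted from the minimum at the reactant end of the path, a starting point of its own, the saddle point carries a 41.7 kcal/mol barrier in electronic energy above the minimum at the reactant end of the path at ωB97M-V/def2-TZVP//B3LYP-D3(BJ)/def2-SVP in the gas phase.

The level of theory is the next choice, and the barrier in electronic energy above the reactant at its lowest located minimum in the gas phase, always with the saddle point and the minima on both sides as optimised at B3LYP-D3(BJ)/def2-SVP, comes to 44.7 kcal/mol at B3LYP-D3(BJ)/def2-SVP, 42.2 kcal/mol at B3LYP-D3(BJ)/6-31G(d), 41.2 kcal/mol at M06-2X/6-311+G(d,p), 41.7 kcal/mol at M06-2X/def2-TZVP and 41.7 kcal/mol at ωB97M-V/def2-TZVP. Against the geometry's own level, going from B3LYP-D3(BJ)/def2-SVP to B3LYP-D3(BJ)/6-31G(d)//B3LYP-D3(BJ)/def2-SVP, in electronic energy in the gas phase, lowers the barrier, counted from the reactant at its lowest located minimum, by 2.5 kcal/mol. Likewise, going from B3LYP-D3(BJ)/def2-SVP to M06-2X/6-311+G(d,p)//B3LYP-D3(BJ)/def2-SVP, in electronic energy in the gas phase, lowers the barrier, counted from the reactant at its lowest located minimum, by 3.5 kcal/mol, and going from B3LYP-D3(BJ)/def2-SVP to M06-2X/def2-TZVP//B3LYP-D3(BJ)/def2-SVP, in electronic energy in the gas phase, lowers the barrier, counted from the reactant at its lowest located minimum, by 3.0 kcal/mol.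

Now to where the step leads. The path ends with a 25.4 kcal/mol reaction energy in electronic energy between the minima at the two ends of the path at ωB97M-V/def2-TZVP//B3LYP-D3(BJ)/def2-SVP in the gas phase. The geometry's own level has a 34.9 kcal/mol reaction energy in electronic energy between the minima at the two ends of the path at B3LYP-D3(BJ)/def2-SVP in the gas phase. The separated products stand at a 27.8 kcal/mol reaction energy in electronic energy between the separate, relaxed molecules of the two sides at ωB97M-V/def2-TZVP//B3LYP-D3(BJ)/def2-SVP in the gas phase. The blind forecast of 13.0 kcal/mol for the reaction energy in electronic energy between the separate, relaxed molecules of the two sides at ωB97M-V/def2-TZVP//B3LYP-D3(BJ)/def2-SVP in the gas phase lies 14.8 kcal/mol under the calculated value.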